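Could you take me through what happens, bond by bond, when this sulfur ring opens?

Gladly; let us go slowly and start with the drawing, which is all we need for now: `CC(=O)[C:1]1=[CH:7][CH:2]=[CH:4][CH2:6][S:3]1>>CC(=O)[C:1](/[CH:7]=[CH:2]\[CH:4]=[CH2:6])=[S:3]`. On the left the ring has six members, one of them sulfur. C1 carries the acetyl group and is bonded to S3. C6, the other neighbour of S3, is a methylene carbon. C7, C2 and C4 each carry one hydrogen. C1 is doubly bonded to C7, and C2 is doubly bonded to C4. On the right the ring is gone: S3 sits at the end of the molecule, doubly bonded to C1, which keeps its acetyl group, and C6 is the methylene end of an open chain running C7, C2, C4, C6.

Now go through the bonds one at a time. S3-C6 breaks. S3-C1 rises to a double bond, C6-C4 rises to a double bond and C2-C7 rises to a double bond. C4-C2 drops to a single bond, and C7-C1 drops to a single bond. As drawn, from left to right, this step is a six-electron ring opening of a 2H-thiopyran, in which the bond from sulfur to the saturated ring carbon breaks, to an open-chain thiocarbonyl compound with a cis middle double bond.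

S3 and C6 are the two atoms to watch along the path. The setting, unless another is named: electronic energy, B3LYP-D3(BJ)/def2-SVP, the gas phase, with a barrier measured from the minimum at the reactant end of the path. The bond orders are of Wiberg's kind, in the IAO basis and the charges are IAO charges.

Keep your eye on S3-C6, the bond that breaks. The point at 2% of the stretch of the path in which the bonds change has an electronic energy at B3LYP-D3(BJ)/def2-SVP in the gas phase of 7.3 kcal/mol above the minimum at the reactant end of the path, with 1.94 Å for S3-C6 (bond order 0.94).

Where does S3-C6 reach half of its change? S3-C6 reaches half of its change at 51% of the stretch of the path in which the bonds change.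

Where does the transition state lie? The transition state lies at 70% of that stretch.

How high is that transition state? The calculation gives a 25.5 kcal/mol barrier above the minimum at the reactant end of the path, in electronic energy at B3LYP-D3(BJ)/def2-SVP in the gas phase. A second calculation on the same geometry arrives at a 32.7 kcal/mol barrier above the minimum at the reactant end of the path, in electronic energy at ωB97M-V/def2-TZVP//B3LYP-D3(BJ)/def2-SVP in the gas phase.

How far has the bond change come at the transition state? Judged by how far the bond change has come at the transition state, 75% (under 40% early, over 60% late), the transition state is late; the per cent of the stretch says where it lies on the way, which is another measure. The path runs in one stage.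

Look once again at S3-C6. The point at 98% of the stretch of the path in which the bonds change has an electronic energy at B3LYP-D3(BJ)/def2-SVP in the gas phase of 24.2 kcal/mol above the minimum at the reactant end of the path, with 2.87 Å for S3-C6 (bond order 0.14).

At 98% of that stretch the path is not yet at its end: the energy there lies 2.1 kcal/mol above the minimum at the product end of the path. Overall, the step has a reaction energy that comes to 22.1 kcal/mol between the minima at the two ends of the path, in electronic energy at B3LYP-D3(BJ)/def2-SVP in the gas phase.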